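`CC[C@@H:3]1[CH2:5][C:6](C(F)(F)F)=[N:7]1`

One group changes between my two structures: the group on C3 is ethyl in one and methoxy in the other. I take the ethyl member as its reaction: `CC[C@@H:3]1[CH2:5][C:6](C(F)(F)F)=[N:7]1>>CC/[CH:3]=[N:7]/[C:6](C(F)(F)F)=[CH2:5]`. The methoxy member is drawn the same way: `CO[C@H:3]1[CH2:5][C:6](C(F)(F)F)=[N:7]1>>CO/[CH:3]=[N:7]/[C:6](C(F)(F)F)=[CH2:5]`. Now I read the ethyl reactant, `CC[C@@H:3]1[CH2:5][C:6](C(F)(F)F)=[N:7]1`, atom by atom. The reactant is a four-membered ring of three carbons and one nitrogen. C6 carries the trifluoromethyl group and has a double bond to N7. C3 sits between C5 and N7 and carries the varied group. C5 is a methylene.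

Now what must happen. C5-C3 breaks and the ring opens. N7-C3 rises to a double bond. C5-C6 rises to a double bond. C6-N7 drops to a single bond. I end with an open chain, `[CH2:5]=[C:6](/[N:7]=[CH:3]/CC)C(F)(F)F`, with C5 as a methylene end on C6. I place the change: the varied group sits directly on C3, an atom that loses a bond.

My questions are plain. What does the swap on C3 do to the barrier? How long is C5-C3 at each transition state? Where does each reaction end?

I start with the barrier. Unless something else is named, an energy here is an electronic energy at ωB97M-V/def2-TZVP on geometries from B3LYP-D3(BJ)/def2-SVP in the gas phase, and a barrier is counted from the reactant at its lowest located minimum. Comparing the two groups on C3, going from the methoxy member to the ethyl member raises the barrier in electronic energy above the reactant at its lowest located minimum at ωB97M-V/def2-TZVP//B3LYP-D3(BJ)/def2-SVP in the gas phase by 9.5 kcal/mol, from 24.7 kcal/mol to 34.2 kcal/mol.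

Now each transition state. The varied group stands on C3. The bond to ask about is C5-C3. In the optimised structures, C5-C3 at the transition state of the ethyl member, 2.11 Å, is longer than that bond at the transition state of the methoxy member, 2.04 Å. I need one convention now. Bond orders are Wiberg bond orders in the IAO basis, at B3LYP-D3(BJ)/def2-SVP. How far has C5-C3 come at each saddle point? The share of its change in bond order that C5-C3 has made at the transition state of the methoxy member, 45%, and that at the transition state of the ethyl member, 44%, are about the same. I take that as the finding. Where on the path does each saddle point sit? The transition state is central in both members.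

Now the end of the step. The reaction energy in electronic energy between the separate, relaxed molecules of the two sides at ωB97M-V/def2-TZVP//B3LYP-D3(BJ)/def2-SVP in the gas phase for the methoxy member, -15.1 kcal/mol, is lower than that for the ethyl member, -6.0 kcal/mol.

I go back to the barriers once more, with the energies from the geometry step. The barrier in electronic energy above the reactant at its lowest located minimum at B3LYP-D3(BJ)/def2-SVP in the gas phase for the methoxy member, 21.5 kcal/mol, is lower than that for the ethyl member, 31.1 kcal/mol.

And the C5-C3 distance at the transition state: does it go along with the barrier in this pair?

In this pair the lower barrier in electronic energy above the reactant at its lowest located minimum at ωB97M-V/def2-TZVP//B3LYP-D3(BJ)/def2-SVP in the gas phase goes with the shorter C5-C3 distance at the transition state.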